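In `CC(=O)OC[C:6]#[N+:8][CH-:3]/[CH:4]=[N:1]/C>>CC(=O)OC[c:6]1[n:1](C)[cH:4][cH:3][n:8]1`, C6 carries a methylene group bound to the oxygen of an acetate ester, and N1 carries a methyl group. As drawn, from left to right, this step is a ring closure of a C-imidoyl nitrile ylide to an imidazole.

How are the reacting atoms linked in the open reactant? C6 is triply bonded to N8, which bears a formal positive charge. N8 is singly bonded to C3, a carbon with one hydrogen and a formal negative charge. C3 is singly bonded to C4, which also has one hydrogen, and C4 is doubly bonded to N1. C6 and N1 stand at the two ends of this chain and share no bond.

Which bonds change? C6-N1 forms and closes the chain into a ring. C4-N1 drops to a single bond. C3-C4 rises to a double bond. C6-N8, triple in the reactant, is drawn double in the product.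

What is new in the product? It holds a five-membered imidazole ring. N1 now bears three carbons: C6, C4 and the methyl carbon. C6 is now bonded to both N1 and N8. The formal charges on N8 and C3 are gone.

In this class one molecule passes through the saddle point; its barriers here are measured from the reactant at its lowest located minimum, at B3LYP-D3(BJ)/def2-SVP, on that level's own geometries and harmonic frequencies, the gas ideal at 1 atm, 298.15 K. Zero-point energy, thermal enthalpy and entropy all change on the way up; the first two changes, and minus the temperature times the third, make the electronic barrier a free energy of activation. In free energy the barrier of this step reads 4.2 kcal/mol, in electronic energy 3.3 kcal/mol: they differ by the correction, +0.9 kcal/mol. Taken alone the entropy term amounts to +1.6 kcal/mol; with one molecule, translation is kept and rotation nearly so, and what changes is vibration. 77 of this class's steps give a median correction of +0.6 kcal/mol; their middle four fifths span +0.1 kcal/mol to +1.2 kcal/mol; the step told here lies inside that range. The rule to carry over: electronic barrier plus 0.6 kcal/mol gives the barrier in free energy, within 0.6 kcal/mol for at least four in five counted steps. This step's own sum, 3.9 kcal/mol, misses the computed 4.2 kcal/mol by 0.3 kcal/mol: inside the margin.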